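Bonds to make and break in `C=C[C:1](N)=[O:9].[OH:8][CH2:6][CH3:7]>>[O:8]=[CH2:6].C=C[C:1](N)([OH:9])[CH3:7]`: C7-C1 and H8-O9 form, C6-C7 and O8-H8 break. C6-O8 rises to a double bond and C1-O9 drops to a single bond. So C7, the methyl carbon, moves from C6 to C1, and H8 moves from O8 to O9. Of `[CH3:7][CH2:6][OH:8]`, C6 and O8 stay bonded and leave as `[CH2:6]=[O:8]`. The carbonyl carbon C1 of `C=C[C:1](N)=[O:9]` ends up in `C=C[C:1]([CH3:7])(N)[OH:9]` with four groups on it: C7, O9 carrying the former H8, the amino group and the vinyl group. Both shifts belong to the same step, and at the saddle point the reacting atoms form a ring of six atoms: C1, C7, C6, O8, H8, O9.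

The saddle point and the minima on both sides were optimised at B3LYP-D3(BJ)/def2-SVP, and every other level here is a single point on those geometries. Open questions for these notes: how high is the saddle point at the geometry's own level, what does each single point give, and how far apart are the numbers?

For everything below, the level is B3LYP-D3(BJ)/def2-SVP in the gas phase and the energies are given in electronic energy, unless something else is named; a barrier is counted from the separated molecules. The optimised saddle point stands at a barrier of 66.1 kcal/mol in electronic energy above the separated molecules at B3LYP-D3(BJ)/def2-SVP in the gas phase. The first single point yields a barrier of 73.9 kcal/mol in electronic energy above the separated molecules at B3LYP/def2-SVP//B3LYP-D3(BJ)/def2-SVP in the gas phase. The second, with another functional and another basis set, yields a barrier of 74.9 kcal/mol in electronic energy above the separated molecules at M06-2X/def2-TZVP//B3LYP-D3(BJ)/def2-SVP in the gas phase. The third yields a barrier of 76.0 kcal/mol in electronic energy above the separated molecules at ωB97M-V/def2-TZVP//B3LYP-D3(BJ)/def2-SVP in the gas phase.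

Now the two sides of the step as separate molecules, in the same order of levels. The calculation has a reaction energy in electronic energy between the separate, relaxed molecules of the two sides at B3LYP-D3(BJ)/def2-SVP in the gas phase that comes to 24.5 kcal/mol. The first single point yields a reaction energy in electronic energy between the separate, relaxed molecules of the two sides at B3LYP/def2-SVP//B3LYP-D3(BJ)/def2-SVP in the gas phase that comes to 26.4 kcal/mol. The second yields a reaction energy in electronic energy between the separate, relaxed molecules of the two sides at M06-2X/def2-TZVP//B3LYP-D3(BJ)/def2-SVP in the gas phase that comes to 22.5 kcal/mol. The third yields a reaction energy in electronic energy between the separate, relaxed molecules of the two sides at ωB97M-V/def2-TZVP//B3LYP-D3(BJ)/def2-SVP in the gas phase that comes to 22.1 kcal/mol.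

Back to the barrier, and to the differences from the geometry's own level. What does the dispersion term do to it? At B3LYP-D3(BJ)/def2-SVP, in electronic energy, the D3(BJ) dispersion term lowers the barrier, counted from the separated molecules, by 7.8 kcal/mol. How far off are the two remaining levels? Going from B3LYP-D3(BJ)/def2-SVP to M06-2X/def2-TZVP//B3LYP-D3(BJ)/def2-SVP, in electronic energy in the gas phase, raises the barrier, counted from the separated molecules, by 8.8 kcal/mol. And for the last level, going from B3LYP-D3(BJ)/def2-SVP to ωB97M-V/def2-TZVP//B3LYP-D3(BJ)/def2-SVP, in electronic energy in the gas phase, raises the barrier, counted from the separated molecules, by 9.9 kcal/mol.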